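The reactant `C[N:3](C/[C:2](O)=[N:9]\O)[CH3:6]` holds two nitrogen atoms of different kind. N3 is a tertiary amine nitrogen that bears two methyl groups, one of them C6, and a methylene group. That methylene group is bonded to C2. C2 bears a hydroxy group and is drawn with a double bond to N9, which bears a hydroxy group of its own. In the product `C[N:3]1C[C@@:2]1(O)[N:9](O)[CH3:6]` N3, the methylene carbon and C2 make up a ring of three atoms, and the methyl group C6 sits on N9. Setting the two drawings side by side gives the list of changes. N3-C2 forms and closes the small ring. C6-N9 forms. C6-N3 breaks. C2-N9 drops to a single bond. The four reacting atoms N3, C2, N9 and C6 form a ring of four atoms at the transition state, and the two hydroxy groups keep their places on C2 and N9 on both sides.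

What would one expect of such a step from the structures alone? The forecaster pictured a methyl group handed from one nitrogen to the other, as in a displacement at a saturated carbon. It reasoned that the methyl carbon would want its two nitrogen neighbours in line, and that the closing small ring should force these two nitrogens close to each other and spoil that arrangement. The forecaster judged the product unattractive as well, and it therefore expected a costly step with a saddle point close to the product. For the methyl group the forecaster expected both distances to be stretched, with the breaking bond the shorter of the two. It reasoned that N9 would have to give up its double-bond character before it could bind the methyl group, so that the breaking bond should have made the greater share of its change.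

Now the geometry of the saddle point. Around the methyl carbon, C6-N3 at the transition state, 2.04 Å, is shorter than C6-N9, 2.24 Å. On the forming bond to the methyl group: the blind forecast of 2.18 Å for C6-N9 at the transition state was 0.06 Å too short, which counts as a hit. On the breaking one: the forecast of 2.10 Å for C6-N3 was 0.06 Å too long, which counts as a hit. The ring closure gives another picture, with an N3-C2 distance of 1.49 Å.

How far has each bond changed? For what comes next, by bond order is meant the Wiberg bond order in the IAO basis, by charge the IAO charge, at B3LYP-D3(BJ)/def2-SVP on the data set's geometries. For the ring closure, N3-C2 stands at 85% of its change in bond order at the transition state. For the methyl group, C6-N3 stands at 58% of its change in bond order, and C6-N9 stands at 42% of its change in bond order. On these two bonds: the blind forecast that C6-N3 would be further along than C6-N9 at the transition state holds: at the transition state, C6-N9 is less advanced than C6-N3. The former double bond appears as C2-N9 with a bond order of 1.11 at the transition state. Over all, the three forming and breaking bonds have made 62% of their change in bond order on average, and this is a late transition state.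

What remains is the cost. For the energies, the level is B3LYP-D3/TZVP in the gas phase and the energies are given in electronic energy, unless something else is named; a barrier is counted from the reactant as the data set optimised it on its own. The saddle point and the energies, at B3LYP-D3/TZVP, come from the RGD1 data set, which assigned the saddle point to this reaction with a trained classifier and reports no path followed from it at a DFT level; ours, on the data set's geometries, are the bond orders and charges, at B3LYP-D3(BJ)/def2-SVP. The calculation gives a barrier in electronic energy at B3LYP-D3/TZVP in the gas phase (above the reactant as the data set optimised it on its own) that comes to 103.1 kcal/mol. On this height: the blind forecast of 55.0 kcal/mol for the barrier in electronic energy at B3LYP-D3/TZVP in the gas phase (above the reactant as the data set optimised it on its own) was 48.1 kcal/mol too low. Between the two sides the calculation gives a reaction energy of 24.8 kcal/mol in electronic energy at B3LYP-D3/TZVP in the gas phase (between the molecules of the two sides, each as the data set optimised it on its own). For the way back it gives a reverse barrier in electronic energy at B3LYP-D3/TZVP in the gas phase (above the product as the data set optimised it on its own) that comes to 78.3 kcal/mol.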